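The ring of atoms in which the bonds change has to be read out of the reaction as drawn: `CO[Si](OC)(OC)/[CH:4]=[CH:7]/[O:1][CH2:6][CH:2]=[CH2:8]>>CO[Si](OC)(OC)[C@H:4]([CH2:8][CH:2]=[CH2:6])[CH:7]=[O:1]`. A sceptic starts with the chain in the reactant. C4 carries the silyl group with its three methoxy groups and is double-bonded to C7, C7 holds O1, O1 holds C6, C6 holds C2, and C2 is double-bonded to C8. The atoms at the two ends of that chain, C4 and C8, must meet: C4-C8 forms and O1-C6 breaks. In the same step C7-O1 rises to a double bond, C4-C7 drops to a single bond, C6-C2 rises to a double bond and C2-C8 drops to a single bond. At the saddle point C4, C7, O1, C6, C2 and C8 form a ring of six atoms, and in the calculation they lie roughly as in the boat form of cyclohexane. The step drawn here, read from left to right, is a Claisen-type [3,3]-sigmatropic rearrangement of an allyl vinyl or allyl aryl ether, sulfide or amine.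

The saddle point and the minima on both sides were optimised at B3LYP-D3(BJ)/def2-SVP, and every other level here is a single point on those geometries. What has to be known? How high is the barrier at that level, what is the reaction energy, and how far does each number differ at another level? Unless something else is named, barriers are counted from the reactant at its lowest located minimum and given in electronic energy, in the gas phase, at B3LYP-D3(BJ)/def2-SVP. The calculation then has the step pass over a barrier that comes to 33.1 kcal/mol above the reactant at its lowest located minimum, in electronic energy at B3LYP-D3(BJ)/def2-SVP in the gas phase. Its two ends carry a reaction energy that comes to -15.6 kcal/mol between the reactant and the product, each at its lowest located minimum, in electronic energy at B3LYP-D3(BJ)/def2-SVP in the gas phase.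

A single barrier at a single level leaves the next question open: what part does the dispersion term play in it? At B3LYP-D3(BJ)/def2-SVP, in electronic energy, the D3(BJ) dispersion term lowers the barrier, counted from the reactant at its lowest located minimum, by 4.5 kcal/mol. On those geometries, with that term absent, the calculation has a barrier that comes to 37.6 kcal/mol above the reactant at its lowest located minimum, in electronic energy at B3LYP/def2-SVP//B3LYP-D3(BJ)/def2-SVP in the gas phase. For the two ends, the same geometries carry a reaction energy that comes to -12.0 kcal/mol between the reactant and the product, each at its lowest located minimum, in electronic energy at B3LYP/def2-SVP//B3LYP-D3(BJ)/def2-SVP in the gas phase.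

What comes out with the same functional and a second basis set? On those geometries this level has a barrier that comes to 31.2 kcal/mol above the reactant at its lowest located minimum, in electronic energy at B3LYP-D3(BJ)/def2-TZVP//B3LYP-D3(BJ)/def2-SVP in the gas phase. Beside it stands a reaction energy that comes to -14.5 kcal/mol between the reactant and the product, each at its lowest located minimum, in electronic energy at B3LYP-D3(BJ)/def2-TZVP//B3LYP-D3(BJ)/def2-SVP in the gas phase. From B3LYP-D3(BJ)/def2-SVP to B3LYP-D3(BJ)/def2-TZVP//B3LYP-D3(BJ)/def2-SVP the barrier, counted from the reactant at its lowest located minimum, falls by 1.9 kcal/mol; both barriers are in electronic energy in the gas phase.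

And a second functional on the first basis set? On the same geometries this level has a barrier that comes to 36.8 kcal/mol above the reactant at its lowest located minimum, in electronic energy at PBE0-D3(BJ)/def2-SVP//B3LYP-D3(BJ)/def2-SVP in the gas phase. Beside it stands a reaction energy that comes to -16.2 kcal/mol between the reactant and the product, each at its lowest located minimum, in electronic energy at PBE0-D3(BJ)/def2-SVP//B3LYP-D3(BJ)/def2-SVP in the gas phase. From B3LYP-D3(BJ)/def2-SVP to PBE0-D3(BJ)/def2-SVP//B3LYP-D3(BJ)/def2-SVP the barrier, counted from the reactant at its lowest located minimum, rises by 3.7 kcal/mol; both barriers are in electronic energy in the gas phase.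

Two further levels remain on those geometries, each with its own functional and the second basis set. What do they show? The first level carries a barrier that comes to 38.9 kcal/mol above the reactant at its lowest located minimum, in electronic energy at ωB97X-D/def2-TZVP//B3LYP-D3(BJ)/def2-SVP in the gas phase. With it goes a reaction energy that comes to -15.6 kcal/mol between the reactant and the product, each at its lowest located minimum, in electronic energy at ωB97X-D/def2-TZVP//B3LYP-D3(BJ)/def2-SVP in the gas phase. From B3LYP-D3(BJ)/def2-SVP to ωB97X-D/def2-TZVP//B3LYP-D3(BJ)/def2-SVP the barrier, counted from the reactant at its lowest located minimum, rises by 5.8 kcal/mol; both barriers are in electronic energy in the gas phase. The other level carries a barrier that comes to 39.2 kcal/mol above the reactant at its lowest located minimum, in electronic energy at ωB97M-V/def2-TZVP//B3LYP-D3(BJ)/def2-SVP in the gas phase. With it goes a reaction energy that comes to -15.0 kcal/mol between the reactant and the product, each at its lowest located minimum, in electronic energy at ωB97M-V/def2-TZVP//B3LYP-D3(BJ)/def2-SVP in the gas phase. From B3LYP-D3(BJ)/def2-SVP to ωB97M-V/def2-TZVP//B3LYP-D3(BJ)/def2-SVP the barrier, counted from the reactant at its lowest located minimum, rises by 6.1 kcal/mol; both barriers are in electronic energy in the gas phase.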